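Start with what sits at the reacting atoms, and read it off the drawing: `C=C[N:9]=[N+:4]=[N-:8].C[C:6]#[C:2]c1ncco1>>C=C[n:9]1[n:4][n:8][c:2](-c2ncco2)[c:6]1C`. As drawn, from left to right, this step is a 1,3-dipolar cycloaddition of an azide to an alkyne. Which groups do you find there? The azide is the chain N9, N4, N8. N9 carries a vinyl group, and N8 is the terminal nitrogen, with nothing further attached. In the alkyne, C6 carries a methyl group. C2 carries an oxazole ring, attached through the ring carbon that stands between the ring's oxygen and its nitrogen. Which bonds have to form? You need two, one at each end of the azide chain: N9-C6 forms, and N8-C2 forms. And what becomes of the triple bond? C6-C2 is now a bond of a new five-membered ring, made up of three nitrogens and two carbons. What does each reacting atom bear in the product? N9 has its vinyl group, C6 its methyl group and C2 its oxazole ring, while N8 bears no substituent. On geometries from B3LYP-D3(BJ)/def2-SVP throughout: electronic energies in the gas phase, with barriers from the complex of the two partners. +0.1 kcal/mol: by so much this step's barrier moves from B3LYP/def2-SVP, 23.0 kcal/mol, to B3LYP-D3(BJ)/def2-SVP, 23.1 kcal/mol. Computed alike, 93 steps of its class show a median move of -1.0 kcal/mol; the middle eight tenths reach from -1.9 kcal/mol to +0.4 kcal/mol: this step lies inside that span. A median move of -1.0 kcal/mol is less than the scatter around it: the allowance counts for more than the median; the barrier at B3LYP-D3(BJ)/def2-SVP of a next step computed alike is estimated by its barrier at B3LYP/def2-SVP with the class's median added, give or take 1.4 kcal/mol: the sum lay that near in eight of ten or more of the steps counted. Taken as it is, this step's barrier at B3LYP/def2-SVP misses the one at B3LYP-D3(BJ)/def2-SVP by 0.1 kcal/mol; the class's median added gives a sum of 22.0 kcal/mol, 1.1 kcal/mol away: within the allowance; here the barrier at B3LYP/def2-SVP taken as it is lies nearer than the sum. This step is one of the 93 steps counted.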